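`C[C@H:9]1[CH:1]=[CH:8][CH2:2][N:5]=[N:6]1`

How does the barrier for losing dinitrogen from this ring change when the methyl group on C9 is replaced by a 3-chlorophenyl group?

Let us start with the drawings. The two reactants are `C[C@H]1C=CCN=N1` and `Clc1cccc([C@@H]2C=CCN=N2)c1`, each a ring of six atoms with one carbon-carbon double bond and one nitrogen-nitrogen double bond. The whole reaction of the methyl member is `C[C@H:9]1[CH:1]=[CH:8][CH2:2][N:5]=[N:6]1>>C/[CH:9]=[CH:1]\[CH:8]=[CH2:2].[N:5]#[N:6]`. C9-N6 and C2-N5 break, C9-C1 and C8-C2 rise to double bonds, C1-C8 drops to a single bond, and N5-N6 rises to a triple bond. The group that varies stands directly on C9, an atom that loses its bond to N6. C2, at the other end of the breaking pair, carries only hydrogens.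

The forecaster reasoned that the difference in barrier would rest on what the group at C9 does as C9-N6 stretches. It thought that a methyl group would neither conjugate with the developing C9-C1 double bond nor help any partial charge or radical character at C9, though it was mistaken on the second count, as a methyl group does somewhat stabilise positive charge or radical character by hyperconjugation. The 3-chlorophenyl group was thought to do both. The forecaster expected the meta chlorine to temper the ring's donation without cancelling the conjugation. It concluded that the 3-chlorophenyl member would have the lower barrier and guessed how many kilocalories would separate the two.

Energies are given in electronic energy at ωB97M-V/def2-TZVP//B3LYP-D3(BJ)/def2-SVP in the gas phase, unless something else is named, and a barrier is counted from the reactant at its lowest located minimum. The blind forecast that the 3-chlorophenyl member would have the lower barrier holds: the barrier in electronic energy above the reactant at its lowest located minimum at ωB97M-V/def2-TZVP//B3LYP-D3(BJ)/def2-SVP in the gas phase for the 3-chlorophenyl member, 13.2 kcal/mol, is lower than that for the methyl member, 15.7 kcal/mol. On the size of the gap, the blind forecast of 2.5 kcal/mol for the gap by which the 3-chlorophenyl member would lie below the other, both barriers taken in electronic energy above the reactant at its lowest located minimum at ωB97M-V/def2-TZVP//B3LYP-D3(BJ)/def2-SVP in the gas phase, came out exactly right, which counts as a hit. Stepping from the methyl member to the 3-chlorophenyl member, the barrier in electronic energy above the reactant at its lowest located minimum at ωB97M-V/def2-TZVP//B3LYP-D3(BJ)/def2-SVP in the gas phase of the 3-chlorophenyl member lies 2.5 kcal/mol below that of the methyl member.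

Now to the transition states. By bond order is meant the Wiberg bond order in the IAO basis, by charge the IAO charge, at B3LYP-D3(BJ)/def2-SVP. The bonds to ask about are the two breaking ones: C9-N6, on the carbon that bears the group, then C2-N5 at the other end. C2-N5 and C9-N6 are about equally far along at the transition state of the methyl member. Across the pair, the two members are about the same in the mean share of their change in bond order that the two breaking bonds have made and the charge on N6, all at the transition state. How evenly do the bonds change? The synchronicity at the transition state of the methyl member, 0.98, is larger than that at the transition state of the 3-chlorophenyl member, 0.80.

What about the charge on the reacting atoms? At the carbon that bears the group, the charge on C9 at the transition state of the 3-chlorophenyl member, -0.10 e, is more negative than that at the transition state of the methyl member, -0.06 e. On the nitrogen of the other breaking bond, the charge on N5 at the transition state of the methyl member, -0.07 e, is more negative than that at the transition state of the 3-chlorophenyl member, -0.04 e. The methylene end shows -0.22 e on C2 at the transition state of the methyl member and -0.20 e on C2 at the transition state of the 3-chlorophenyl member.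

Where does the step end? Both members end in dinitrogen and a diene, `C=C/C=C\C` and `C=C/C=C\c1cccc(Cl)c1`, and the reaction energy in electronic energy between the separate, relaxed molecules of the two sides at ωB97M-V/def2-TZVP//B3LYP-D3(BJ)/def2-SVP in the gas phase for the methyl member, -37.3 kcal/mol, is higher than that for the 3-chlorophenyl member, -38.5 kcal/mol. Finally, the barrier in electronic energy above the reactant at its lowest located minimum at B3LYP-D3(BJ)/def2-SVP in the gas phase for the 3-chlorophenyl member, 8.6 kcal/mol, is lower than that for the methyl member, 11.9 kcal/mol.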